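How do the bonds change in `COc1ccc([C:1]#[N+:8][CH2-:3])cc1.C[C:5]#[CH:7]>>COc1ccc([C:1]2=[N:8][CH2:3][C:5](C)=[CH:7]2)cc1`, and how far does the barrier of this step move between two kinds of calculation?

Nothing is broken outright here: two bonds form, C1-C7 and C3-C5, and C7-C5 and C1-N8 each drop to a double bond. The step drawn here, read from left to right, is a 1,3-dipolar cycloaddition of a nitrile ylide to an alkyne.

Start with the ylide `[CH2-:3][N+:8]#[C:1]c1ccc(OC)cc1`. Its three-atom chain runs from C1 through N8 to C3, with a triple bond on the C1 side and a single bond as drawn on the C3 side. C1 carries a phenyl ring, and that ring bears a methoxy group at the position opposite C1. N8 carries a formal positive charge. C3 is a methylene end with two hydrogens and a formal negative charge.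

Now the alkyne `[CH:7]#[C:5]C`, which is propyne. Its triple bond joins C5 and C7. C7 is the terminal carbon and carries one hydrogen; C5 is the internal carbon and carries a methyl group.

The two ends of the chain are the atoms that bond to the alkyne. The two ends can pair with the alkyne carbons in two ways, and the step as drawn takes one of them: C1, the end with the phenyl ring, bonds to C7, the carbon with the hydrogen, and C3, the methylene end, bonds to C5, the carbon with the methyl group.

The product `COc1ccc([C:1]2=[N:8][CH2:3][C:5](C)=[CH:7]2)cc1` has a new five-membered ring made of C1, N8, C3, C5 and C7, and its formal charges are gone. C1 now bears the phenyl ring inside a ring of its own, C3 is a ring methylene between N8 and C5, C5 keeps its methyl group and C7 keeps its hydrogen.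

Both barriers are electronic energies in the gas phase, counted from the separated molecules, on geometries from B3LYP-D3(BJ)/def2-SVP. -5.3 kcal/mol: by so much this step's barrier moves from B3LYP/def2-SVP, 13.1 kcal/mol, to B3LYP-D3(BJ)/def2-SVP, 7.8 kcal/mol. Among the 31 steps of its class computed alike the median move is -6.4 kcal/mol; between -11.5 kcal/mol and -5.6 kcal/mol lie eight of ten: this step lies over the upper end of that span. The barrier at B3LYP/def2-SVP with the class's median added came within 5.1 kcal/mol of the barrier at B3LYP-D3(BJ)/def2-SVP in eight of ten or more of these steps: allow for as much on a next step of the class. On this step itself 13.1 kcal/mol with the median added gives 6.7 kcal/mol, 1.1 kcal/mol from the 7.8 kcal/mol at B3LYP-D3(BJ)/def2-SVP: within that allowance; that allowance is the span's longer side: a step can lie beyond the nearer end of the span and within the allowance; without the median added the miss is 5.3 kcal/mol; this step is one of the 31 steps counted.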